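The reaction as drawn, `Fc1ccc([C:5]#[N+:6][CH2-:4])cc1.COC[C:9]#[N:7]>>COC[C:9]1=[N:7][CH2:4][N:6]=[C:5]1c1ccc(F)cc1`, puts a para-fluorophenyl ring on one reacting carbon of the first molecule and a methoxymethyl group on the reacting carbon of the second. As drawn, from left to right, this step is a 1,3-dipolar cycloaddition of a nitrile ylide to a cyano group. The nitrile ylide is `[CH2-:4][N+:6]#[C:5]c1ccc(F)cc1`, and its reacting chain runs through C4, N6 and C5. C4 is a methylene carbon with two hydrogens and a formal negative charge, and it has a single bond to N6. N6 carries a formal positive charge and has a triple bond to C5, and the fluorine of the aryl ring on C5 stands para to that carbon. The second molecule, `COC[C:9]#[N:7]`, is methoxyacetonitrile and has no formal charges. C9 is the carbon of its cyano group, with a triple bond to N7 and a single bond to the methylene carbon that carries the methoxy group. N7 has no further substituent. Two bonds form in this step. C5-C9 links the aryl-bearing carbon of the ylide to the carbon of the cyano group, and C4-N7 links the methylene carbon of the ylide to the nitrogen of the cyano group. The product, `COC[C:9]1=[N:7][CH2:4][N:6]=[C:5]1c1ccc(F)cc1`, has a new five-membered ring of C5, C9, N7, C4 and N6, and it has no formal charges. In this ring C4 is a methylene group between N6 and N7, while C5 and C9 each bear a double bond to nitrogen, with the aryl ring on C5 and the methoxymethyl group on C9. Harmonic frequencies, geometries and energies all come from B3LYP-D3(BJ)/def2-SVP; ideal gases, 1 atm each, 298.15 K; both barriers are heights above the separated molecules; throughout this class two molecules meet at the saddle point. Three terms lead from the electronic barrier to the free energy of activation: zero-point energy, thermal enthalpy, and minus the temperature times the entropy, each as a change. The correction of +13.7 kcal/mol carries this step's electronic barrier, 2.3 kcal/mol, to the barrier in free energy, 16.0 kcal/mol. Taken alone the entropy term amounts to +12.8 kcal/mol; joining two freely moving molecules into one unit at the saddle point trades translation and rotation for vibration. Counted over 34 of the class's steps, the correction has a median of +13.3 kcal/mol; the middle four fifths reach from +12.7 kcal/mol to +14.2 kcal/mol; the step told here lies inside that range. Adding 13.3 kcal/mol to the electronic barrier of each of these steps gave the one in free energy to within 0.9 kcal/mol in at least four cases in five: the margin to keep. The rule's answer for this step is 15.6 kcal/mol, the calculated barrier 16.0 kcal/mol; they part by 0.4 kcal/mol: inside the margin.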